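`C=C[N:4]=[N+:8]=[N-:5].FC(F)(F)C[C:3]#[CH:7]>>C=C[n:4]1[n:8][n:5][cH:7][c:3]1CC(F)(F)F`

`C=C[N:4]=[N+:8]=[N-:5].COC(=O)OC[C:3]#[CH:7]>>C=C[n:4]1[n:8][n:5][cH:7][c:3]1COC(=O)OC`

Read from left to right, both reactions drawn here are of one class: each is a 1,3-dipolar cycloaddition of an azide to an alkyne.

Both reactions share one azide, vinyl azide, in which the nitrogen chain N4, N8, N5 is attached through N4 to a vinyl group; N8 is the central nitrogen and N5 the terminal one. Both also share a terminal alkyne unit, with C3 triple-bonded to C7, a hydrogen on C7 and a methylene carbon on C3. In the trifluoromethyl member and the methoxycarbonyloxy member alike, N4-C3 forms and N5-C7 forms, and the drawing shows no bond that breaks. The one group that differs stands on the methylene carbon: a trifluoromethyl group, attached through its carbon, in the trifluoromethyl member, and a methoxycarbonyloxy group, attached through an oxygen, in the methoxycarbonyloxy member. The methylene carbon is the direct neighbour of C3, an atom that gains a bond, and it lies between C3 and the changed group, which therefore stands two bonds away from C3. Each product is a triazole, a five-membered ring of three adjacent nitrogen atoms and two carbon atoms. In this ring N4 carries the vinyl group, C3 carries the methylene carbon with the changed group, and C7 carries its hydrogen.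

Two barriers that lie 1.0 kcal/mol or less apart count as too close to call; the level B3LYP-D3(BJ)/def2-SVP and the gas phase apply to every barrier here; the two barriers have the same kind of zero: the separated molecules; both kinds of energy are computed on one set of geometries, optimised at B3LYP-D3(BJ)/def2-SVP, with the harmonic frequencies from there; a free energy here means 298.15 K and an ideal gas at 1 atm for every molecule; from two separated molecules a barrier in free energy also counts the free motion that is lost when the two move as one at the saddle point, which the electronic energy leaves out.

In electronic energy the barrier is 13.9 kcal/mol for the trifluoromethyl member and 12.7 kcal/mol for the methoxycarbonyloxy member, a gap of 1.2 kcal/mol with the methoxycarbonyloxy member as the lower.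

The trifluoromethyl member comes to a barrier of 25.7 kcal/mol in free energy, the methoxycarbonyloxy member to one of 24.6 kcal/mol: the methoxycarbonyloxy member has the lower barrier, by 1.1 kcal/mol.

Between electronic energy and free energy the two barriers move by +11.8 kcal/mol (the trifluoromethyl member) and +11.9 kcal/mol (the methoxycarbonyloxy member); the gap, the methoxycarbonyloxy member's barrier less the trifluoromethyl member's, goes from -1.2 kcal/mol to -1.1 kcal/mol: a move of 0.1 kcal/mol.

Taking the counted pairs of the class together, 420 pairs of 327 reactions, a gap moves by 0.5 kcal/mol in the median where a barrier moves by 12.5 kcal/mol (sizes alone), and by 1.0 kcal/mol or less in eight pairs of ten; 226 of the pairs have a gap that is called in electronic energy: in free energy the order is kept in 165 of these, turned round in 3 and too close to call in 58; this pair is among those counted.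

Should a further pair of this class come up, the estimate of the gap in free energy is the gap in electronic energy, to within 1.0 kcal/mol in eight cases of ten; against a gap's 0.5 kcal/mol, a barrier's own median move is 12.5 kcal/mol: twice as much or more; how true the harmonic treatment is lies outside these numbers.

For this pair the gap's move is 0.1 kcal/mol: within the 1.0 kcal/mol that covers eight cases of ten; the order of the two holds, with the methoxycarbonyloxy member the lower in electronic energy as in free energy.

How often such an estimate holds was counted on some computed cases of the class; for further cases it may hold less often.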